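What changes, bond by bond, when these two ketenes combine, and what do I allow for on the barrier of a next step of this kind?

Let us begin with the drawing, and with the groups on the reacting atoms in `CC(C)(C)[CH:2]=[C:6]=O.O=[C:4]=[CH:5]Cl>>CC(C)(C)[C@H:2]1[C:6](=O)[C@H:5](Cl)[C:4]1=O`. As drawn, from left to right, this step is a [2+2] cycloaddition of two ketenes to a cyclobutane-1,3-dione.

Take the left-hand molecule, `CC(C)(C)[CH:2]=[C:6]=O`. Its C2 carries a tert-butyl group and one hydrogen, and a double bond joins it to C6. C6 carries a doubly bonded oxygen and no other group. C2 is therefore the end carbon of this ketene, and C6 is its central carbon.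

Now the right-hand molecule, `O=[C:4]=[CH:5]Cl`. Here C5 carries a chlorine atom and one hydrogen, and a double bond joins it to C4. C4 carries a doubly bonded oxygen and no other group. C5 is the end carbon of this ketene, and C4 is its central carbon. The tert-butyl group and the chlorine atom each stand directly on an end carbon, one bond away from a central carbon.

Next, pair the atoms. Each end carbon meets the central carbon of the other molecule: C2-C4 forms, and C6-C5 forms. Two bonds form and none breaks. C2-C6 drops to a single bond, and C5-C4 drops to a single bond.

What is new in `CC(C)(C)[C@H:2]1[C:6](=O)[C@H:5](Cl)[C:4]1=O` is a ring of four carbons, running C2, C4, C5, C6. C4 and C6 are its two carbonyl carbons, and they alternate with C2 and C5. C2 now bears the tert-butyl group, one hydrogen and two ring bonds; C5 bears the chlorine atom, one hydrogen and two ring bonds. The configuration at each of these two carbons is defined in the drawing.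

Electronic energies in the gas phase, barriers from the separated molecules; both levels on geometries from B3LYP-D3(BJ)/def2-SVP.

+2.6 kcal/mol: by so much this step's barrier moves from B3LYP-D3(BJ)/def2-SVP, 6.1 kcal/mol, to B3LYP-D3(BJ)/def2-TZVP, 8.7 kcal/mol.

Of its class 99 steps are computed alike: for them that move has a median of +3.0 kcal/mol, and eight of ten lie between +1.7 kcal/mol and +4.0 kcal/mol: this step lies inside that span.

For a next step of this class computed alike: add the class's median to the barrier at B3LYP-D3(BJ)/def2-SVP and allow for 1.3 kcal/mol: in eight of ten or more of these steps the sum lay that near the barrier at B3LYP-D3(BJ)/def2-TZVP.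

On this step itself 6.1 kcal/mol with the median added gives 9.1 kcal/mol, 0.4 kcal/mol from the 8.7 kcal/mol at B3LYP-D3(BJ)/def2-TZVP: within that allowance; without the median added the miss is 2.6 kcal/mol; this step is itself among the 99 steps counted.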